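`O=[C:2]([CH:6]=[N+:1]=[N-:8])[CH2:4]Cc1ccc(F)cc1`

Let us start with what sits around the reacting atoms. C6 carries one hydrogen and the diazo group, with N1 bound to it and N8 at the end. C2 is the carbonyl carbon, bound to C6 on one side and to C4 on the other. C4 is a methylene carbon, and a second methylene joins it to the fluorophenyl ring. Here is the step as drawn: `O=[C:2]([CH:6]=[N+:1]=[N-:8])[CH2:4]Cc1ccc(F)cc1>>[N:8]#[N:1].O=[C:2]=[CH:6][CH2:4]Cc1ccc(F)cc1`. As drawn, from left to right, this step is a Wolff rearrangement. Reading across the arrow, we see that C6-N1 breaks, C4-C2 breaks and C4-C6 forms. C2-C6 rises to a double bond, and N1-N8 becomes a triple bond.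

What height and what energy change do we look for? The forecaster pictured C4 bridging C2 and C6 during the departure of the nitrogen. It reasoned that nitrogen loss would be partly rate-limiting. It expected one motion that avoids a free carbene, with a barrier under that of a stepwise carbene route. The fluoroaryl ring was expected to leave that barrier close to where an ordinary alkyl migration would put it. For the overall energy, the forecaster reasoned that trading the diazo group for dinitrogen would be strongly exothermic. It expected the ketene to be somewhat less stabilized than a carbonyl compound. The fluorophenyl group should leave that balance alone.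

Now we need a convention: energies are given in electronic energy at ωB97M-V/def2-TZVP//B3LYP-D3(BJ)/def2-SVP in the gas phase, unless something else is named, and a barrier is counted from the reactant at its lowest located minimum. We begin with the bare electronic energy and a barrier in electronic energy above the reactant at its lowest located minimum at ωB97M-V/def2-TZVP//B3LYP-D3(BJ)/def2-SVP in the gas phase that comes to 32.9 kcal/mol. The blind forecast of 29.0 kcal/mol for the barrier in electronic energy above the reactant at its lowest located minimum at ωB97M-V/def2-TZVP//B3LYP-D3(BJ)/def2-SVP in the gas phase lies 3.9 kcal/mol under the calculated value.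

Let us keep this one saddle point and change the kind of energy. Zero-point energy is the vibrational energy that a molecule keeps even in its lowest vibrational state. Including it, we arrive at a barrier in electronic energy with zero-point energy above the reactant at its lowest located minimum at ωB97M-V/def2-TZVP//B3LYP-D3(BJ)/def2-SVP in the gas phase that comes to 29.2 kcal/mol. Enthalpy brings us to a barrier in enthalpy above the reactant at its lowest located minimum at ωB97M-V/def2-TZVP//B3LYP-D3(BJ)/def2-SVP in the gas phase that comes to 29.9 kcal/mol. The next entry is a barrier in free energy (harmonic, 1 atm) above the reactant at its lowest located minimum at ωB97M-V/def2-TZVP//B3LYP-D3(BJ)/def2-SVP in the gas phase that comes to 27.9 kcal/mol. With the other standard state we write down a barrier in free energy (harmonic, 1 M) above the reactant at its lowest located minimum at ωB97M-V/def2-TZVP//B3LYP-D3(BJ)/def2-SVP in the gas phase that comes to 27.9 kcal/mol. Treating the low modes separately, we reach a barrier in free energy (low modes after Grimme, 1 atm) above the reactant at its lowest located minimum at ωB97M-V/def2-TZVP//B3LYP-D3(BJ)/def2-SVP in the gas phase that comes to 28.4 kcal/mol. Its companion in the other standard state is a barrier in free energy (low modes after Grimme, 1 M) above the reactant at its lowest located minimum at ωB97M-V/def2-TZVP//B3LYP-D3(BJ)/def2-SVP in the gas phase that comes to 28.4 kcal/mol.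

Now we hold the geometries still and change the level of theory. On the geometries optimised at B3LYP-D3(BJ)/def2-SVP, the saddle point's and those of the minima on both sides, the barrier in electronic energy above the reactant at its lowest located minimum in the gas phase comes to 43.3 kcal/mol at B3LYP-D3(BJ)/def2-SVP, 40.2 kcal/mol at B3LYP-D3(BJ)/6-31G(d), 42.3 kcal/mol at PBE0-D3(BJ)/def2-TZVP, 44.0 kcal/mol at ωB97X-D/def2-SVP and 32.9 kcal/mol at ωB97M-V/def2-TZVP. Two of these we can set directly beside the geometry's own level. Set against B3LYP-D3(BJ)/def2-SVP, B3LYP-D3(BJ)/6-31G(d)//B3LYP-D3(BJ)/def2-SVP lowers the barrier, counted from the reactant at its lowest located minimum, by 3.2 kcal/mol, both in electronic energy in the gas phase. Set against B3LYP-D3(BJ)/def2-SVP, ωB97X-D/def2-SVP//B3LYP-D3(BJ)/def2-SVP moves the barrier, counted from the reactant at its lowest located minimum, by 0.6 kcal/mol, which counts as about the same, both in electronic energy in the gas phase.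

Where does the step lead? The path ends with a reaction energy in electronic energy between the minima at the two ends of the path at ωB97M-V/def2-TZVP//B3LYP-D3(BJ)/def2-SVP in the gas phase that comes to -32.1 kcal/mol. The geometry's own level has a reaction energy in electronic energy between the minima at the two ends of the path at B3LYP-D3(BJ)/def2-SVP in the gas phase that comes to -21.6 kcal/mol. Our third entry is a reaction energy in electronic energy between the separate, relaxed molecules of the two sides at ωB97M-V/def2-TZVP//B3LYP-D3(BJ)/def2-SVP in the gas phase that comes to -31.8 kcal/mol. The blind forecast of -26.0 kcal/mol for the reaction energy in electronic energy between the separate, relaxed molecules of the two sides at ωB97M-V/def2-TZVP//B3LYP-D3(BJ)/def2-SVP in the gas phase lies 5.8 kcal/mol over the calculated value.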